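`C[C@@H]1[C@@H](Sc2ccccc2)[C@@H:3]2[CH:2]=[N:1][C@H:7]1[N:9]=[N:4]2>>C[C@@H]1[C@@H](Sc2ccccc2)[CH:3]=[CH:2][N:1]=[CH:7]1.[N:4]#[N:9]`

`C[C@@H]1[C@@H](C=O)[C@@H:3]2[CH:2]=[N:1][C@H:7]1[N:9]=[N:4]2>>C[C@@H]1[C@@H](C=O)[CH:3]=[CH:2][N:1]=[CH:7]1.[N:4]#[N:9]`

Taken from left to right as drawn, each of the two reactions is a retro-Diels-Alder loss of dinitrogen from the bridged adduct of an azine and an alkene or allene.

Same in both: the phenylthio member and the formyl member share one labelled core, and each has a single bridged molecule on its left-hand side. Its bridgeheads are C3 and C7. Three bridges join them: C2 and N1; N4 and N9; and two unlabelled ring carbons, one of them bearing a methyl group. The right-hand side has two separate molecules. One is dinitrogen, made of N4 and N9. The other is a single ring of six atoms.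

Two bonds break: C3-N4 and N9-C7. In the drawing, C3-C2 rises to a double bond and C7-N1 rises to a double bond, while N1-C2 drops to a single bond. N4-N9 is double on the left-hand side and triple on the right-hand side.

The one thing changed between the members is the group on the unlabelled ring carbon bonded to C3. In the phenylthio member that carbon carries a phenylthio group, attached through sulfur. In the formyl member it carries a formyl group, attached through the formyl carbon. On both sides of each reaction, the group stands on that carbon, next to C3, an atom whose bonds change. The group is further off from C7, with the methyl-bearing carbon in between. The group's own atom of attachment has no bond on the lists of change.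

Reaction energies are ranked with their signs, the more negative being the lower, and not ranked at 1.0 kcal/mol or less apart; at neither level is a structure relaxed again: reactants and products stand as optimised at B3LYP-D3(BJ)/def2-SVP; what is compared throughout is the electronic reaction energy in the gas phase; both reaction energies are defined alike: the difference between the separate, relaxed molecules of the two sides, with the left-hand side subtracted.

At B3LYP/def2-SVP, -37.9 kcal/mol is computed as the reaction energy of the phenylthio member, -35.8 kcal/mol as that of the formyl member, so that the phenylthio member lies 2.1 kcal/mol lower.

For the reaction energy at B3LYP-D3(BJ)/def2-SVP the calculation returns -31.4 kcal/mol for the phenylthio member and -30.9 kcal/mol for the formyl member; neither is named as the lower, since 0.5 kcal/mol is too close to call.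

The formyl member's reaction energy less the phenylthio member's equals the energy of an exchange on paper, in which the formyl member's reaction runs forwards and the phenylthio member's backwards.

As the level changes, the phenylthio member's reaction energy shifts by +6.5 kcal/mol, the formyl member's by +4.9 kcal/mol; the difference between the two changes by 1.6 kcal/mol, from +2.1 kcal/mol to +0.5 kcal/mol.

For this class the count runs over 416 pairs, which draw on 385 reactions: 0.3 kcal/mol is the median size of a difference's change, 5.3 kcal/mol that of a reaction energy's shift; in eight pairs out of ten the change is 0.6 kcal/mol or less; a lower member is named at B3LYP/def2-SVP in 199 pairs; at B3LYP-D3(BJ)/def2-SVP that member stays lower in 170, gives way in none, and the call is too close in 29; the pairs counted for the class include this pair.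

On a further pair from this class, take the difference as it stands at B3LYP/def2-SVP and use that value at B3LYP-D3(BJ)/def2-SVP: eight pairs out of ten stay within 0.6 kcal/mol; in 170 of the 199 ranked pairs the lower member stays the same; a difference changes by 0.3 kcal/mol in the median, a reaction energy on its own shifts by 5.3 kcal/mol: at least twice as much; the accuracy of either level is not what these counts test.

In this pair the difference changes by 1.6 kcal/mol, outside the rule's 0.6 kcal/mol; and a ranking is possible at B3LYP/def2-SVP (the phenylthio member lower) but not at B3LYP-D3(BJ)/def2-SVP.

How often such an estimate holds was counted on some computed cases of the class; for further cases it may hold less often.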